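`C[C:7]([O:9][CH2:3][C:5](c1ccc([N+](=O)[O-])cc1)=[CH2:6])=[S:4]`

How far along its path does the saddle point of this step lie, and where does that stand among the steps of its class?

The ring of atoms in which the bonds change holds six reacting atoms at the saddle point, S4, C7, O9, C3, C5 and C6, and the reaction as drawn is `C[C:7]([O:9][CH2:3][C:5](c1ccc([N+](=O)[O-])cc1)=[CH2:6])=[S:4]>>C[C:7](=[O:9])[S:4][CH2:6][C:5](c1ccc([N+](=O)[O-])cc1)=[CH2:3]`. The step drawn here, read from left to right, is a concerted [3,3] rearrangement of an O-allylic thiono compound to the S-allylic thiolo compound.

In the reactant, C7 carries a methyl group and stands between S4 and O9, with a double bond to S4 and a single bond to O9. O9 is joined to the methylene carbon C3, and C3 to C5. C5 bears a phenyl group with a nitro group in the para position, and a double bond joins C5 to the terminal methylene carbon C6. S4 and C6 stand at the two ends of the chain S4, C7, O9, C3, C5, C6, and the reactant has no bond between them.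

In the product, the same atoms are linked in another way. C7 carries its methyl group, now with a double bond to O9 and a single bond to S4. S4 is joined to C6, C6 to C5, and C5 to C3 by a double bond, so C3 is now the terminal methylene carbon. C5 bears the same nitrophenyl group as in the reactant, and C3 and C6 each carry two hydrogens on both sides of the arrow.

Setting the two structures side by side gives the bonds that change. S4-C6 forms. O9-C3 breaks. C7-O9 rises to a double bond, and S4-C7 drops to a single bond. C3-C5 rises to a double bond, and C5-C6 drops to a single bond. The bonds to the methyl group and to the nitrophenyl group are the same on both sides. The three carbons C3, C5 and C6 are thus bound through oxygen on the left of the arrow and through sulfur on the right. At the saddle point the six reacting atoms lie in a chair.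

Counted from the minimum at the reactant end of the path, the energies are electronic, at B3LYP-D3(BJ)/def2-SVP in the gas phase; how far a bond has come is measured by the share made of its change in Wiberg bond order from end to end of the path. 28.9 kcal/mol up to the saddle point, -11.8 kcal/mol from end to end of the path. The saddle point has S4-C6 at 2.55 Å (bond order 0.32) and O9-C3 at 1.87 Å (bond order 0.45). On the mean the two forming and breaking bonds have come 41% of their way at the saddle point; the 205 steps of its class computed alike show a median of 42%, eight of ten between 40% and 44%: this step lies at the lower edge of that span, within a point of its end. Of these steps the half with a reaction energy of -11.7 kcal/mol or under has its saddle points at a median of 41%, the other half at 43%: 2 points apart, the more downhill half the less far along, but step by step the tie is weak (a correlation of +0.47 between reaction energy and progress; under +0.50): in this class the two halves do not part clearly; this step is of the more downhill half. Three classes, computed alike and ordered by their median reaction energies, each with that median and, behind it, the median of how far the bonds have come at its saddle points: 66 steps of the kind a 1,3-dipolar cycloaddition of a nitrile imine to a carbonyl group: -43.4 kcal/mol, 26%; this step's own class, 205 steps: -11.7 kcal/mol, 42%; 49 steps of the kind a 1,5-shift of a silyl group between the two oxygens of a silyl enol ether of a 1,3-dicarbonyl compound: +0.7 kcal/mol, 50%. Of every 100 steps of this step's class 0 have the bond in S4-C6's place further along at the saddle point, 77 the one in O9-C3's place, and in 23 the two are level or no call can be made; for this step no call can be made. A next step of this step's class has 2 points to allow for around the class's median: eight of ten or more of its steps keep within that.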